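Student: Which bonds have to be made and broken in `C[O:2][C:4](C)(CO)[N:5]=[C:3]=N>>[H]/N=[C:3](\[N:5]=[C:4](/C)CO)[O:2]C`, and what does the barrier of that step come to?

Tutor: C3-O2 has to be made and C4-O2 has to be broken. The steps classed with this one are steps that start from one molecule, taken from a public data set and computed anew; they share one pattern of bonds with it: a carbon-oxygen bond forms, a carbon-oxygen bond breaks, a carbon-nitrogen single bond becomes a double bond and a carbon-nitrogen double bond becomes a single bond. The sorting looks at the changing bonds and at which of them share an atom, at nothing beyond in the molecule; the members hold up to 9 non-hydrogen atoms.

Let us take the reactant atom by atom. It is an open-chain carbodiimide with a saturated carbon, C4, and that carbon carries four groups: a methoxy group through O2, a methyl group, a hydroxymethyl group and N5. O2 bears its own methyl group and is bonded to C4 as its other neighbour. N5 is double-bonded to C3, and C3 is double-bonded to a terminal nitrogen that bears a hydrogen. At the saddle point, O2, C3, N5 and C4 form a ring of four atoms. In the same step, C3-N5 drops to a single bond and C4-N5 rises to a double bond. The product is an open chain with N5 between two carbons: C3 now bears the methoxy oxygen O2 and a single bond to N5, and C4 now bears a double bond to N5 beside its methyl and hydroxymethyl groups.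

Both barriers count from the minimum at the reactant end of the path, at B3LYP-D3(BJ)/def2-SVP in the gas phase, with geometries and harmonic frequencies of that level; in this class one molecule passes through the saddle point. A barrier with zero-point energy is the electronic barrier plus the change in the energy that vibrations retain at absolute zero. With zero-point energy the barrier of this step reads 41.9 kcal/mol, in electronic energy 43.2 kcal/mol: they differ by the correction, -1.3 kcal/mol. Four in five of 66 counted steps of the class show a correction from -2.8 kcal/mol to -1.3 kcal/mol, median -2.2 kcal/mol; this step's correction lies at the upper end of that range. Taking 2.2 kcal/mol off the electronic barrier of each of these steps gave the one with zero-point energy to within 0.9 kcal/mol in at least four cases in five: the margin to keep. Tried on this step: 43.2 kcal/mol with 2.2 kcal/mol taken off comes to 41.0 kcal/mol; the calculation gives 41.9 kcal/mol: 0.9 kcal/mol off, inside the margin.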